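Look at the two drawn structures before anything else. The amino member is `[CH2:4]=[N:5]O[C:9](N)=[O:3]` and the hydroxy member is `[CH2:4]=[N:5]O[C:9](=[O:3])O`. Where does the varied group sit? It sits directly on C9, the carbonyl carbon, which is one of the reacting atoms. C9 also carries O3 and the ester oxygen, and that oxygen leads on to N5 and then to the methylene carbon C4. The whole step for the amino member is `N[C:9](O[N:5]=[CH2:4])=[O:3]>>N[C:9]12O[N:5]1[CH2:4][O:3]2`. C9-N5 forms and C4-O3 forms, while C9-O3 drops to a single bond and C4-N5 drops to a single bond. You can see that the reacting atoms form a ring of four atoms at the transition state.

What would you say from the drawings alone? The forecaster reasoned that the amino lone pair is strongly delocalised into the carbonyl group and that this stabilises the reactant. It reasoned that this conjugation would be given up as C9 turns tetrahedral. The forecaster thought that the hydroxy group donates more weakly, so that less conjugation would be sacrificed there. The forecaster expected the hydroxy member to reach its transition state more easily.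

For every energy that comes now, the level is ωB97M-V/def2-TZVP//B3LYP-D3(BJ)/def2-SVP in the gas phase and the energies are given in electronic energy, unless something else is named; a barrier is counted from the minimum at the reactant end of the path. On the order of the two barriers, the blind forecast that the hydroxy member would have the lower barrier does not hold: the barrier in electronic energy above the minimum at the reactant end of the path at ωB97M-V/def2-TZVP//B3LYP-D3(BJ)/def2-SVP in the gas phase for the amino member, 51.4 kcal/mol, is lower than that for the hydroxy member, 55.2 kcal/mol. The size of the gap is the other matter: the blind forecast of 3.0 kcal/mol for the gap by which the hydroxy member would lie below the other, both barriers taken in electronic energy above the minimum at the reactant end of the path at ωB97M-V/def2-TZVP//B3LYP-D3(BJ)/def2-SVP in the gas phase, came out 6.8 kcal/mol too large. Going from one member to the other, the barrier in electronic energy above the minimum at the reactant end of the path at ωB97M-V/def2-TZVP//B3LYP-D3(BJ)/def2-SVP in the gas phase of the hydroxy member lies 3.8 kcal/mol above that of the amino member.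

Now turn to the two transition states, and note that the charges are IAO charges and the bond orders are of Wiberg's kind, in the IAO basis, at B3LYP-D3(BJ)/def2-SVP. Which of the new bonds has come further? In the calculation, at the transition state of the amino member, C4-O3 is further along than C9-N5, and at the transition state of the hydroxy member, C9-N5 is less advanced than C4-O3. As for the place on the path, the transition state is late in both members. Set side by side, the two members are about the same in the share of its change in bond order that C9-N5 has made, the share of its change in bond order that C4-O3 has made, the charge on C4 and the charge on N5, all at the transition state. What differs, then? Start with the atom that bears the varied group: the charge on C9 at the transition state of the amino member, 0.61 e, is more negative than that at the transition state of the hydroxy member, 0.71 e. Its neighbour O3 comes next: the charge on O3 at the transition state of the amino member, -0.39 e, is more negative than that at the transition state of the hydroxy member, -0.36 e. Where does the step end? At the product side, the reaction energy in electronic energy between the minima at the two ends of the path at ωB97M-V/def2-TZVP//B3LYP-D3(BJ)/def2-SVP in the gas phase for the amino member, 40.7 kcal/mol, is higher than that for the hydroxy member, 39.6 kcal/mol.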